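`CC/[CH:2]=[N+:7](/C)[O-:5].FC(F)(F)[CH:8]=[CH2:3]`

I start with the drawn atoms. C2 carries an ethyl group and one hydrogen, and it sits double-bonded to N7. N7 carries a methyl group and O5, with a formal positive charge on N7 and a formal negative charge on O5. In the other molecule, C8 carries the trifluoromethyl group and C3 is a bare methylene end.

I write the step down: `CC/[CH:2]=[N+:7](/C)[O-:5].FC(F)(F)[CH:8]=[CH2:3]>>CC[C@H:2]1[N:7](C)[O:5][CH2:3][C@H:8]1C(F)(F)F`.

As drawn, from left to right, this step is a 1,3-dipolar cycloaddition of a nitrone to an alkene.

I count what must change. C2-C8 forms and O5-C3 forms, so two bonds form. C2-N7 drops to a single bond, and C8-C3 drops to a single bond. The product ring holds five atoms: C2, N7, O5, C3 and C8.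

How high is the climb? I begin with what a forecaster reasoned from the structures alone. The forecaster reasoned that the trifluoromethyl group would leave the alkene electron-poor. A polarized pairing should then put the barrier below that of an unactivated alkene. The forecaster expected the ethyl and trifluoromethyl groups on adjacent carbons to raise it a little. The forecaster expected an exothermic reaction energy from turning two pi bonds into two sigma bonds and closing a five-membered ring. It expected the lost delocalization of the nitrone to temper that somewhat.

Now I need real energies. Unless something else is named, an energy here is an electronic energy at ωB97M-V/def2-TZVP on geometries from B3LYP-D3(BJ)/def2-SVP in the gas phase and a barrier is counted from the separated molecules. This step's numbers are for its exo transition state, which lies above the endo one.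

I begin with the bare climb, and the calculation gives a barrier that comes to 12.3 kcal/mol in electronic energy above the separated molecules at ωB97M-V/def2-TZVP//B3LYP-D3(BJ)/def2-SVP in the gas phase.

The blind forecast of 14.0 kcal/mol for the barrier in electronic energy above the separated molecules at ωB97M-V/def2-TZVP//B3LYP-D3(BJ)/def2-SVP in the gas phase came out 1.7 kcal/mol too high, which counts as a hit.

I move on to other kinds of energy, one at a time. Zero-point energy goes on next, and I write down a barrier that comes to 13.8 kcal/mol in electronic energy with zero-point energy above the separated molecules at ωB97M-V/def2-TZVP//B3LYP-D3(BJ)/def2-SVP in the gas phase.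

Enthalpy is my next stop. The enthalpy of activation is the enthalpy of the saddle point minus the enthalpy of the separated molecules, with zero-point and thermal energy counted in. For this saddle point I note a barrier that comes to 13.1 kcal/mol in enthalpy above the separated molecules at ωB97M-V/def2-TZVP//B3LYP-D3(BJ)/def2-SVP in the gas phase.

Free energy comes now, and I find a barrier that comes to 27.3 kcal/mol in free energy (harmonic, 1 atm) above the separated molecules at ωB97M-V/def2-TZVP//B3LYP-D3(BJ)/def2-SVP in the gas phase.

The low modes get their own treatment in a barrier that comes to 27.7 kcal/mol in free energy (low modes after Grimme, 1 atm) above the separated molecules at ωB97M-V/def2-TZVP//B3LYP-D3(BJ)/def2-SVP in the gas phase.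

The standard state is the next thing I change, which brings a barrier that comes to 25.4 kcal/mol in free energy (harmonic, 1 M) above the separated molecules at ωB97M-V/def2-TZVP//B3LYP-D3(BJ)/def2-SVP in the gas phase.

The final kind on my list is a barrier that comes to 25.8 kcal/mol in free energy (low modes after Grimme, 1 M) above the separated molecules at ωB97M-V/def2-TZVP//B3LYP-D3(BJ)/def2-SVP in the gas phase.

Now I keep the structures fixed and swap the method. With the saddle point and the minima on both sides kept as optimised at B3LYP-D3(BJ)/def2-SVP, the barrier in electronic energy above the separated molecules in the gas phase comes to 6.6 kcal/mol at B3LYP-D3(BJ)/def2-SVP, 14.4 kcal/mol at B3LYP/6-31G(d), 10.3 kcal/mol at M06-2X/6-311+G(d,p), 12.5 kcal/mol at ωB97X-D/6-311+G(d,p) and 12.3 kcal/mol at ωB97M-V/def2-TZVP.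

I take the shifts one by one. Set against B3LYP-D3(BJ)/def2-SVP, B3LYP/6-31G(d)//B3LYP-D3(BJ)/def2-SVP raises the barrier, counted from the separated molecules, by 7.8 kcal/mol; both barriers are in electronic energy in the gas phase.

Set against B3LYP-D3(BJ)/def2-SVP, M06-2X/6-311+G(d,p)//B3LYP-D3(BJ)/def2-SVP raises the barrier, counted from the separated molecules, by 3.7 kcal/mol; both barriers are in electronic energy in the gas phase.

Set against B3LYP-D3(BJ)/def2-SVP, ωB97X-D/6-311+G(d,p)//B3LYP-D3(BJ)/def2-SVP raises the barrier, counted from the separated molecules, by 5.9 kcal/mol; both barriers are in electronic energy in the gas phase.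

Where does the step lead? The path ends with a reaction energy that comes to -26.8 kcal/mol in electronic energy between the minima at the two ends of the path at ωB97M-V/def2-TZVP//B3LYP-D3(BJ)/def2-SVP in the gas phase.

It also carries a reaction energy that comes to -22.0 kcal/mol in electronic energy between the minima at the two ends of the path at B3LYP-D3(BJ)/def2-SVP in the gas phase.

The step has a reaction energy that comes to -32.5 kcal/mol in electronic energy between the separate, relaxed molecules of the two sides at ωB97M-V/def2-TZVP//B3LYP-D3(BJ)/def2-SVP in the gas phase.

The blind forecast of -30.0 kcal/mol for the reaction energy in electronic energy between the separate, relaxed molecules of the two sides at ωB97M-V/def2-TZVP//B3LYP-D3(BJ)/def2-SVP in the gas phase came out 2.5 kcal/mol too high.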